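The question is which bonds differ between the two sides of this step, and what correction its reaction energy carries. The reactant `O=[C:1]=[C:7](Oc1ccccc1)/[CH:3]=[CH:2]\[CH:4]=[CH2:6]` has a phenoxy group on C7, the carbon next to the ketene carbon C1, and a methylene end at C6; the product is `O=[C:1]1[CH2:6][CH:4]=[CH:2][CH:3]=[C:7]1Oc1ccccc1`. The step drawn here, read from left to right, is a six-electron ring closure of a dienylketene to a cyclohexa-2,4-dienone. The reactant is an open chain: C1 carries the ketene oxygen and is doubly bonded to C7, and a diene runs from C3 through C2 and C4 to C6. As drawn, C7 and C4 stand cis across the C3-C2 double bond. The product is a ketone in a ring of six carbon atoms, with its carbonyl carbon at C1. The new bond is C1-C6, which joins the ketene carbon to the methylene end and closes the ring. No bond breaks outright; the other changes in the drawing are changes of bond order. C1-C7 drops to a single bond. C7-C3 rises to a double bond, which places the phenoxy group on a ring alkene carbon beside the carbonyl carbon. C3-C2 drops to a single bond. C2-C4 rises to a double bond. C4-C6 drops to a single bond. The two reaction energies told here are taken between the reactant and the product, each at its lowest located minimum, as the product side's energy less the reactant side's; the class is one in which one molecule becomes another; a single level serves throughout, B3LYP-D3(BJ)/def2-SVP in the gas phase, for geometries and harmonic frequencies too. This step's reaction energy is -36.1 kcal/mol in electronic energy and -34.3 kcal/mol with zero-point energy: a correction of +1.8 kcal/mol. The correction is a change in zero-point energy, the energy that every vibration keeps even at absolute zero: as many molecules leave as entered, and what changes is how stiff the vibrations are. Over all 14,077 computed steps in which one molecule becomes another, whatever their class, none larger than 26 non-hydrogen atoms, around a median of 0.0 kcal/mol, four in five of the corrections lie from -0.9 kcal/mol to +1.8 kcal/mol; without a class to go by, the estimate is the electronic reaction energy itself, give or take 1.8 kcal/mol. Counting this class alone, 127 steps give a median correction of +1.8 kcal/mol, four in five between +1.6 kcal/mol and +2.3 kcal/mol; the step told here stands inside that range. For a further step of the class: add 1.8 kcal/mol to its electronic reaction energy to obtain the one with zero-point energy; margin 0.5 kcal/mol, that range's farthest reach from its median; such a margin covers the correction alone and says nothing of how accurate either reaction energy is. Here the rule by the count of molecules leaves -36.1 kcal/mol as it stands, and the calculation gives -34.3 kcal/mol: a gap of 1.8 kcal/mol, inside that rule's margin of 1.8 kcal/mol. With the class's median, -36.1 kcal/mol plus 1.8 kcal/mol, the estimate for this step, -34.3 kcal/mol, meets the computed value to the tenth; the nearer estimate is the class's.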